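What has to be made and what has to be broken in `CCC(C)(C)[S@H+:9][SiH2-:6]>>CCC(C)(C)[S:9][SiH3:6]`? Si6-H9 forms and S9-H9 breaks, and H9 is the one atom that changes partner. On the left S9 carries a formal plus charge and Si6 a formal minus charge; on the right neither atom carries a charge. S9 and Si6 are bonded on both sides as drawn, and the tertiary alkyl group stays on S9.

As drawn, from left to right, this step is a shift of a hydrogen from sulfur to silicon in the Lewis adduct of a silylene with a single thiol molecule, the second half of the insertion into the S-H bond, computed in the gas phase.

Before any number for this step, one thing has to be known: which level found the geometries. The saddle point and the minima on both sides were optimised at B3LYP-D3(BJ)/def2-SVP, and each other level named below is a single point on those geometries. Energies are given in electronic energy at B3LYP-D3(BJ)/def2-SVP in the gas phase and a barrier is counted from the reactant at its lowest located minimum, unless something else is named. Three questions stay open. What does going to each other level do to the barrier of this one saddle point? What barrier does each level then give? And what reaction energy belongs to each?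

Take the levels one at a time. From B3LYP-D3(BJ)/def2-SVP to B3LYP/6-31G(d)//B3LYP-D3(BJ)/def2-SVP the barrier, counted from the reactant at its lowest located minimum, rises by 1.7 kcal/mol; both barriers are in electronic energy in the gas phase. What is the dispersion term worth here? At B3LYP-D3(BJ)/def2-SVP, in electronic energy, the D3(BJ) dispersion term moves the barrier, counted from the reactant at its lowest located minimum, by 0.3 kcal/mol: the two values count as about the same. Next stand two levels that share a functional's name and differ in basis set. For the first of the pair, from B3LYP-D3(BJ)/def2-SVP to M06-2X/6-311+G(d,p)//B3LYP-D3(BJ)/def2-SVP the barrier, counted from the reactant at its lowest located minimum, rises by 1.6 kcal/mol; both barriers are in electronic energy in the gas phase. For the second, from B3LYP-D3(BJ)/def2-SVP to M06-2X/def2-TZVP//B3LYP-D3(BJ)/def2-SVP the barrier, counted from the reactant at its lowest located minimum, rises by 2.2 kcal/mol; both barriers are in electronic energy in the gas phase. One level remains to be asked about. From B3LYP-D3(BJ)/def2-SVP to ωB97X-D/6-311+G(d,p)//B3LYP-D3(BJ)/def2-SVP the barrier, counted from the reactant at its lowest located minimum, rises by 1.5 kcal/mol; both barriers are in electronic energy in the gas phase.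

Shifts alone leave the reader asking for the barriers themselves. In the calculation, the barrier in electronic energy above the reactant at its lowest located minimum in the gas phase, always with the saddle point and the minima on both sides as optimised at B3LYP-D3(BJ)/def2-SVP, comes to 18.4 kcal/mol at B3LYP-D3(BJ)/def2-SVP, 20.1 kcal/mol at B3LYP/6-31G(d), 18.1 kcal/mol at B3LYP/def2-SVP, 20.0 kcal/mol at M06-2X/6-311+G(d,p), 20.6 kcal/mol at M06-2X/def2-TZVP and 19.9 kcal/mol at ωB97X-D/6-311+G(d,p).

What of the far end of the path, with the new bond from Si6 to H9 in place? The step has a reaction energy that comes to -41.5 kcal/mol in electronic energy between the reactant and the product, each at its lowest located minimum at B3LYP-D3(BJ)/def2-SVP in the gas phase. The next single point brings a reaction energy that comes to -42.9 kcal/mol in electronic energy between the reactant and the product, each at its lowest located minimum at B3LYP/6-31G(d)//B3LYP-D3(BJ)/def2-SVP in the gas phase. Then comes a reaction energy that comes to -41.8 kcal/mol in electronic energy between the reactant and the product, each at its lowest located minimum at B3LYP/def2-SVP//B3LYP-D3(BJ)/def2-SVP in the gas phase. The pair with the shared functional's name opens with a reaction energy that comes to -43.2 kcal/mol in electronic energy between the reactant and the product, each at its lowest located minimum at M06-2X/6-311+G(d,p)//B3LYP-D3(BJ)/def2-SVP in the gas phase. Its second member gives a reaction energy that comes to -43.8 kcal/mol in electronic energy between the reactant and the product, each at its lowest located minimum at M06-2X/def2-TZVP//B3LYP-D3(BJ)/def2-SVP in the gas phase. The remaining level closes the question with a reaction energy that comes to -44.1 kcal/mol in electronic energy between the reactant and the product, each at its lowest located minimum at ωB97X-D/6-311+G(d,p)//B3LYP-D3(BJ)/def2-SVP in the gas phase.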